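`[N-:8]=[N+:2]=[O:9].COC(OC)[CH:5]=[C:1](C)C`

One change between the two: the group on C5 is dimethoxymethyl in one member and tert-butoxy in the other. The dimethoxymethyl member as drawn: `[N-:8]=[N+:2]=[O:9].COC(OC)[CH:5]=[C:1](C)C>>COC(OC)[C@H:5]1[O:9][N:2]=[N:8][C:1]1(C)C`. The tert-butoxy member as drawn: `[N-:8]=[N+:2]=[O:9].CC(C)(C)O[CH:5]=[C:1](C)C>>CC(C)(C)O[C@@H:5]1[O:9][N:2]=[N:8][C:1]1(C)C`. Both take the partner `[N-:8]=[N+:2]=[O:9]`. In the dimethoxymethyl member the atom attached to C5 is a carbon carrying two methoxy groups; in the tert-butoxy member it is an oxygen. C1 carries two methyl groups in both. Reading the drawings: O9-C5 forms, N8-C1 forms, C5-C1 drops to a single bond, O9-N2 drops to a single bond, and a five-membered ring closes through O9, N2, N8, C1 and C5. The varied group sits directly on an atom that gains a bond, and C1 is the next atom along.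

Open questions. What does swapping that group do to the barrier? Which new bond is further on, and how evenly do the two change? What charge sits on the reacting atoms?

Energies now: what follows is electronic energy at ωB97M-V/def2-TZVP on geometries from B3LYP-D3(BJ)/def2-SVP in the gas phase, with each barrier counted from the separated molecules, wherever nothing else is named. Going from the dimethoxymethyl member to the tert-butoxy member lowers the barrier in electronic energy above the separated molecules at ωB97M-V/def2-TZVP//B3LYP-D3(BJ)/def2-SVP in the gas phase by 2.6 kcal/mol, from 28.5 kcal/mol to 25.9 kcal/mol.

On to the transition states, with one convention noted: by bond order is meant the Wiberg bond order in the IAO basis, by charge the IAO charge, at B3LYP-D3(BJ)/def2-SVP. The transition state is early in both members. Which new bond has come further in the tert-butoxy member, O9-C5 or N8-C1? N8-C1 is further along than O9-C5 at the transition state of the tert-butoxy member. How evenly do the two bonds change in each member? The synchronicity at the transition state of the tert-butoxy member, 0.72, is smaller than that at the transition state of the dimethoxymethyl member, 0.88. Overall progress and the nitrogen end of the partner: the two members are about the same in the mean share of their change in bond order that the two forming bonds have made and the charge on N8, all at the transition state.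

Where does each step end? The reaction energy in electronic energy between the separate, relaxed molecules of the two sides at ωB97M-V/def2-TZVP//B3LYP-D3(BJ)/def2-SVP in the gas phase for the tert-butoxy member, -18.6 kcal/mol, is lower than that for the dimethoxymethyl member, -16.0 kcal/mol. A second pair of barriers to keep beside the first: the barrier in electronic energy above the separated molecules at B3LYP-D3(BJ)/def2-SVP in the gas phase for the dimethoxymethyl member, 23.2 kcal/mol, is higher than that for the tert-butoxy member, 19.5 kcal/mol.

Now the charges, beginning at C5, the atom that carries the group. The charge on C5 at the transition state of the dimethoxymethyl member, -0.10 e, is more negative than that at the transition state of the tert-butoxy member, 0.11 e. One atom along, the charge on C1 at the transition state of the dimethoxymethyl member, 0.05 e, is more positive than that at the transition state of the tert-butoxy member, 0.01 e. Then the oxygen end of the partner: the charge on O9 at the transition state of the tert-butoxy member, -0.36 e, is more negative than that at the transition state of the dimethoxymethyl member, -0.29 e. Does the charge on O9 at the transition state go along with the barrier in this pair?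

In this pair the lower barrier in electronic energy above the separated molecules at ωB97M-V/def2-TZVP//B3LYP-D3(BJ)/def2-SVP in the gas phase goes with the more negative charge on O9 at the transition state.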